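The groups around the reacting atoms can be read from the structures as drawn: `C/C=C(/C)C(=O)O[C@H]1C[C@@H]([OH:5])C2=CC(=O)C(=C(C)C)C[C@]2(C)[C@H]1C.CC(C)[C:9](=O)[n+:8]1ccc(N2CCCC2)cc1.CC(C)C(=O)[O-:6]>>C/C=C(/C)C(=O)O[C@H]1C[C@@H]([O:5][C:9](=O)C(C)C)C2=CC(=O)C(=C(C)C)C[C@]2(C)[C@H]1C.CC(C)C(=O)[OH:6].c1c[n:8]ccc1N1CCCC1`. In the substrate, the hydroxyl oxygen O5 carries H5 and sits on a ring carbon. That carbon has a ring methylene as one neighbour and a carbon of the ring double bond as the other. In the acyl partner, the carbonyl carbon C9 bears an isopropyl group and its carbonyl oxygen, and it is bonded to N8, the formally positive nitrogen of a pyridinium ring. The ring position para to N8 carries a pyrrolidine ring through that ring's nitrogen. O6 is an oxygen of the isobutyrate, which bears the formal negative charge. Four bonds change: O5-C9 forms, H5-O6 forms, C9-N8 breaks and O5-H5 breaks. What happens here is an acyl transfer from an acyl pyridinium ion to an alcohol, with a carboxylate taking the proton.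

Throughout, the bond orders are of Wiberg's kind, taken from GFN2-xTB. Several questions are open. How far has each of the four bonds changed at the transition state? Does H5 stand closer to O5 or to O6 there? What is the barrier, and what is the energy of the whole step?

For the two bonds that break, the optimised structures have C9-N8 of length 1.46 Å at the path's reactant end and an O5-H5 distance of 0.99 Å at the reactant end. The saddle point shows lengths of 1.92 Å for O5-C9 and 1.13 Å for H5-O6 and 1.54 Å for C9-N8 and 1.30 Å for O5-H5 in the transition structure. Which of the two new bonds has come further, and how much of each old bond remains? On the forming side, the calculation returns O5-C9 with a bond order of 0.37 and H5-O6 with a bond order of 0.53. On the breaking side stand C9-N8 with a bond order of 0.81 and O5-H5 with a bond order of 0.30. And the two new bonds in the product? They come out with O5-C9 at 1.37 Å at the end of the path and an H5-O6 distance of 0.98 Å at the end of the path.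

Now the energies. For these, the measure is gas-phase electronic energy, from the starting minimum; at the reactant end the molecules form a single complex. Both geometries and energies stem from OrbMol v2 (a neural network potential). The potential mimics ωB97M-V in def2-TZVPD. Every electronic energy carries a correction from a small network taught on like steps at the potential's target DFT level. The computation yields a 15.5 kcal/mol barrier for this step. The step as a whole has a reaction energy of -16.2 kcal/mol, between the two end minima, where the products stay together as one complex. The start is one located arrangement of the partners, in one conformer, which need not be the lowest. Zero-point energy is left out of the electronic energies, while a hydrogen moves in this step. The path ends with the pyridine off the carbon, and a shallow adduct in between cannot be ruled out at the reference level.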